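`FC(F)(F)/[CH:6]=[CH:2]/[CH:3]=[CH2:8].[CH2:1]=[CH2:9]>>FC(F)(F)[C@H:6]1[CH:2]=[CH:3][CH2:8][CH2:1][CH2:9]1`

`Fc1ccc(/[CH:6]=[CH:2]/[CH:3]=[CH2:8])cc1.[CH2:1]=[CH2:9]>>Fc1ccc([C@H:6]2[CH:2]=[CH:3][CH2:8][CH2:1][CH2:9]2)cc1`

As drawn, from left to right, either reaction is a Diels-Alder reaction.

The trifluoromethyl member and the 4-fluorophenyl member share one reacting skeleton. The two-carbon partner in each is ethene, with its double bond C1-C9. The other partner in each is a conjugated diene, the chain C6-C2-C3-C8, with double bonds C6-C2 and C3-C8 joined by the single bond C2-C3, and with an unsubstituted methylene end at C8. Two bonds form, in both reactions alike: C8-C1 and C6-C9. No bond breaks. C2-C6, C8-C3 and C1-C9 each drop to a single bond, and C3-C2 rises to a double bond. The one group that is changed sits on C6, a diene terminus and an atom that gains a bond. In the trifluoromethyl member, C6 carries a carbon bearing three fluorine atoms; in the 4-fluorophenyl member, it carries a benzene ring with a fluorine atom para to the point of attachment. The products are cyclohexenes: a ring of six carbon atoms, C6, C2, C3, C8, C1 and C9, with its one double bond at C2-C3. The group remains on C6, now a stereocentre bonded to C2 and C9.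

The two barriers have the same kind of zero: the separated molecules; no lower barrier is named where the two lie within 1.0 kcal/mol; the barriers are given in electronic energy, in the gas phase; the energies at both levels rest on the geometries optimised at B3LYP-D3(BJ)/def2-SVP. The trifluoromethyl member's barrier stands at 14.2 kcal/mol and the 4-fluorophenyl member's at 15.9 kcal/mol at B3LYP-D3(BJ)/def2-SVP: the trifluoromethyl member has the lower barrier, by 1.7 kcal/mol. At B3LYP-D3(BJ)/def2-TZVP the barrier is 18.2 kcal/mol for the trifluoromethyl member and 18.9 kcal/mol for the 4-fluorophenyl member; with 0.7 kcal/mol between the two, the barriers are too close to call. With the change of level the trifluoromethyl member's barrier moves by +4.0 kcal/mol and the 4-fluorophenyl member's by +3.0 kcal/mol; with its sign, as the 4-fluorophenyl member's barrier less the trifluoromethyl member's, the gap reads +1.7 kcal/mol and then +0.7 kcal/mol: a move of 1.0 kcal/mol. For the 3,505 pairs counted in this class, which 3,749 reactions make up, barriers move by 4.1 kcal/mol in the median, gaps by 0.3 kcal/mol, each taken without its sign; in eight of ten pairs the gap moves by 0.7 kcal/mol at most; counted over the 2,051 pairs whose gap is called at B3LYP-D3(BJ)/def2-SVP: the same order at B3LYP-D3(BJ)/def2-TZVP in 1,809, the other order in 2, too close to call in 240; the count takes in this pair too. Turning to a further pair of the class, take the gap at B3LYP-D3(BJ)/def2-SVP as the estimate of the gap at B3LYP-D3(BJ)/def2-TZVP, usually to within 0.7 kcal/mol; the barriers themselves move at least twice as far: 4.1 kcal/mol in the median against 0.3 kcal/mol; none of these numbers says how accurate either level is. Worked on this pair: a move of 1.0 kcal/mol, beyond the allowance of 0.7 kcal/mol; the pair's order, called at B3LYP-D3(BJ)/def2-SVP, comes too close to call at B3LYP-D3(BJ)/def2-TZVP.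

How often such an estimate holds was counted on some computed cases of the class; for further cases it may hold less often.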